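Read the drawing first: `CO/[CH:4]=[CH:8]/[CH:9]=[CH2:3].N#C[C:2](C#N)=[CH2:1]>>CO[C@@H:4]1[CH:8]=[CH:9][CH2:3][CH2:1][C:2]1(C#N)C#N`. C4 carries the methoxy group, C2 carries the two cyano groups, and C3 and C1 are methylene ends. The second member uses the diene `[CH2:3]=[CH:9]/[CH:8]=[CH:4]/SC`, with the methylthio group on C4 and the same dienophile. Two bonds form, C3-C1 and C4-C2, and the product has a six-membered ring. C3-C9, C8-C4 and C1-C2 drop to single bonds, and C9-C8 rises to a double bond. The changed group therefore sits directly on an atom that gains a bond.

The forecaster reasoned that the heteroatom on C4 would raise the highest occupied orbital of the diene. Sulfur's lone pair should lie higher in energy than oxygen's and be more polarizable. Oxygen should offer tighter overlap. The forecaster judged that the higher orbital should matter more against a very low-lying acceptor orbital on the dienophile. The forecaster expected the methylthio member to have the lower barrier and guessed the size of the gap between the two.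

Convention for every energy from here on: unless something else is named, barriers are counted from the separated molecules and given in electronic energy, in the gas phase, at ωB97M-V/def2-TZVP//B3LYP-D3(BJ)/def2-SVP. On the direction of the effect: the blind forecast that the methylthio member would have the lower barrier holds: the barrier in electronic energy above the separated molecules at ωB97M-V/def2-TZVP//B3LYP-D3(BJ)/def2-SVP in the gas phase for the methylthio member, 6.0 kcal/mol, is lower than that for the methoxy member, 7.5 kcal/mol. The blind forecast of 1.5 kcal/mol for the gap by which the methylthio member would lie below the other, both barriers taken in electronic energy above the separated molecules at ωB97M-V/def2-TZVP//B3LYP-D3(BJ)/def2-SVP in the gas phase, came out exactly right, which counts as a hit. Going from methoxy to methylthio on C4, the barrier in electronic energy above the separated molecules at ωB97M-V/def2-TZVP//B3LYP-D3(BJ)/def2-SVP in the gas phase of the methylthio member lies 1.5 kcal/mol below that of the methoxy member.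

Now the two transition states. Bond orders are Wiberg bond orders in the IAO basis and charges are IAO charges, at B3LYP-D3(BJ)/def2-SVP. The swap sits on C4. The bond to ask about is C4-C2, set against its partner C3-C1. At the transition state of the methoxy member, C4-C2 is less advanced than C3-C1, and C3-C1 is further along than C4-C2 at the transition state of the methylthio member. Next, the atom that carries the group: the charge on C4 at the transition state of the methylthio member, -0.21 e, is more negative than that at the transition state of the methoxy member, 0.14 e. As for the position on the path, the transition state is early in both members. For the other measures at the saddle point, the two members are about the same in the mean share of their change in bond order that the two forming bonds have made, the charge on C3, the charge on C1, the charge on C2 and the synchronicity, all at the transition state.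

Where the step ends: the reaction energy in electronic energy between the separate, relaxed molecules of the two sides at ωB97M-V/def2-TZVP//B3LYP-D3(BJ)/def2-SVP in the gas phase for the methylthio member, -46.1 kcal/mol, is lower than that for the methoxy member, -41.9 kcal/mol. And at the geometry's own level, the barrier in electronic energy above the separated molecules at B3LYP-D3(BJ)/def2-SVP in the gas phase for the methoxy member, 0.0 kcal/mol, is higher than that for the methylthio member, -2.5 kcal/mol.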